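Which bonds have to be made and which undone in `C[C:7]([CH:1]=[CH2:3])=[CH2:6].c1ccc([CH:5]=[S:9])cc1>>C[C:7]1=[CH:1][CH2:3][C@H:5](c2ccccc2)[S:9][CH2:6]1`? The step drawn here, read from left to right, is a hetero-Diels-Alder reaction of a diene with a thiocarbonyl compound. The two bonds you have to make are C3-C5 and C6-S9, both new on the product side. What gets undone? C3-C1, C7-C6 and C5-S9 are double on the left, and each drops to a single bond. C1-C7 runs the other way: it is single on the left and rises to a double bond on the right.

Now, what are the molecules? On the left you have two of them. The diene is isoprene, an open chain running C3, C1, C7, C6 with a double bond at each end. The thiocarbonyl compound is thiobenzaldehyde, with sulfur S9 doubly bonded to C5. On the right you have a single molecule, a ring of six atoms, one of them sulfur.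

And what sits at the reacting atoms? C3 and C6 are methylene ends of the chain, and C1 bears one hydrogen. C7 carries the methyl group. C5 carries the phenyl group and one hydrogen, and in the product it is a stereocentre, drawn as one configuration.

Both reaction energies are differences between the separate, relaxed molecules of the two sides, product side less reactant side; in this class two molecules become one; a single level serves throughout, B3LYP-D3(BJ)/def2-SVP in the gas phase, for geometries and harmonic frequencies too; the free energies refer to 298.15 K and to ideal gases at 1 atm each; by the entropy term is meant minus the temperature times the step's change of entropy: plus where entropy falls, minus where it rises. The correction of this step is +17.0 kcal/mol: its reaction energy is -35.9 kcal/mol in electronic energy and -18.9 kcal/mol in free energy. One molecule is left where two moved and turned freely, their lost motion now vibration: the entropy term alone comes to +14.0 kcal/mol; the remaining +3.0 kcal/mol of the correction comes from zero-point energy and thermal enthalpy. Taking every class together, over 30,148 computed steps in which two molecules become one, none larger than 28 non-hydrogen atoms, the median correction is +18.1 kcal/mol, four in five from +16.0 kcal/mol to +19.8 kcal/mol; so the rule by the count of molecules reads, for a step of no known class: its electronic reaction energy plus 18.1 kcal/mol, with 2.1 kcal/mol as the margin. That margin comes from the classes counted, most of them cycloadditions, and does not hold for every class: many steps that join two molecules add only about 15 kcal/mol. Counting this class alone, 160 steps give a median correction of +17.9 kcal/mol, four in five between +16.9 kcal/mol and +18.9 kcal/mol; this step's own correction lies inside that range. Knowing the class sharpens the estimate: add 17.9 kcal/mol to the electronic reaction energy of a further step to reach the one in free energy, margin 1.0 kcal/mol, and at least four in five of the counted corrections lie that near the median; such a margin covers the correction alone and says nothing of how accurate either reaction energy is. On this step the rule by the count of molecules gives -17.8 kcal/mol against -18.9 kcal/mol computed: 1.1 kcal/mol apart, inside the count's margin of 2.1 kcal/mol. With the class known, -35.9 kcal/mol plus 17.9 kcal/mol comes to -18.0 kcal/mol, which leaves 0.9 kcal/mol to the computed -18.9 kcal/mol, inside the class's margin of 1.0 kcal/mol; on this step the class's rule is the closer of the two.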